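How far does the barrier of a step like this one depend on the kind of calculation, and what should I allow for on the next step of its sort?

Let us go patiently, and look first at what sits on the reacting atoms in the drawing: `C1O[C@H]1[C@H:6]1C[NH:1]1>>C1O[C@H]1[C-:6]1C[NH2+:1]1`. Sorted by what happens to the bonds, this step stands with steps that start from one molecule, from two public data sets, recomputed alike, in which likewise a hydrogen-nitrogen bond forms and a carbon-hydrogen bond breaks. The sorting looks at the changing bonds and at which of them share an atom, at nothing beyond in the molecule; the members hold up to 9 non-hydrogen atoms.

The reactant, `C1[NH:1][C@H:6]1[C@H]1CO1`, holds two three-membered rings joined by one carbon-carbon bond. One is an aziridine, made of N1, C6 and a methylene carbon. The other is an oxirane, made of an oxygen, a methylene carbon and a methine carbon. C6 carries that methine carbon of the oxirane as its substituent, and it also bears H6. N1 is bonded to C6 and to the methylene carbon of its ring, and it bears one hydrogen of its own. No atom of the reactant carries a formal charge. The two reacting atoms are direct neighbours, and H6 passes between them: C6-H6 breaks and N1-H6 forms in the same step. The product, `C1[NH2+:1][C-:6]1[C@H]1CO1`, is new in two places: N1 now bears two hydrogens and a formal positive charge, and C6 bears no hydrogen and a formal negative charge.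

Gas phase, electronic energies, barriers from the minimum at the reactant end of the path; the geometries come from B3LYP-D3(BJ)/def2-SVP. Between M06-2X/def2-TZVP and ωB97M-V/def2-TZVP this step's barrier moves by -2.2 kcal/mol: from 66.5 kcal/mol to 64.3 kcal/mol. Among the 223 steps of its class computed alike the median move is -1.2 kcal/mol; between -2.5 kcal/mol and 0.0 kcal/mol lie eight of ten: this step lies inside that span. Here the allowance outweighs the class's median move, -1.2 kcal/mol; for a next step computed alike expect the barrier at ωB97M-V/def2-TZVP within 1.3 kcal/mol of its barrier at M06-2X/def2-TZVP plus the class's median: eight of ten or more of the counted steps lay inside. Taken as it is, this step's barrier at M06-2X/def2-TZVP misses the one at ωB97M-V/def2-TZVP by 2.2 kcal/mol; with the median added the sum reads 65.3 kcal/mol and misses by 1.0 kcal/mol: within the allowance. The 223 steps counted include this step.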